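On seeing the two structures, the forecaster thought of a carbonyl carbon that shifts from one ring atom to another. The starting material is `C[n:1]1[c:8](N)[cH:7][nH][c:5]1=O`, a five-membered ring in which the carbonyl carbon C5 is bonded to the methylated nitrogen N1 and to the ring nitrogen that bears a hydrogen. The product is `C/[N:1]=[C:8](\N)[CH:7]1N[C:5]1=O`, where C5 sits in a three-membered ring with C7 and that same nitrogen, and N1 has left the ring. With labels the step is `C[n:1]1[c:8](N)[cH:7][nH][c:5]1=O>>C/[N:1]=[C:8](\N)[CH:7]1N[C:5]1=O`. As drawn, N1-C5 breaks and C5-C7 forms. N1-C8 rises to a double bond, and C8-C7 drops to a single bond.

The forecaster reasoned that the step gives up a flat, delocalised ring and builds a small ring that carries a carbonyl group. It reasoned that the amino group on C8 and the methylimino nitrogen would steady the positive character growing on C8. It thought that the lone pair of the remaining ring nitrogen would help to keep C5 in place during the move. The forecaster judged that these helps would not pay for what is given up, so the product should lie high above the starting material. On that reasoning the forecaster expected a transition state that looks like the product, with the new bond to C7 nearly made and the old bond to N1 much stretched. The forecaster pictured C5 roughly over the middle of the edge between C7 and N1 at the saddle point. The forming distance should then stand a little above a normal single bond, and the breaking distance was expected beyond an amide bond yet short of full separation. The barrier was expected to be large, since the forecaster thought that the lost delocalisation, the cost of the small ring and the awkward bridging position of C5 would all go into it.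

Now to the optimised structures. The reacting atoms at the saddle point form a ring of four atoms, and the structure has a single imaginary frequency of 506i cm-1. The new bond comes out with C5-C7 at 1.87 Å at the transition state, on its way to C5-C7 at 1.49 Å at the product end of the path. The blind forecast of 1.80 Å for C5-C7 at the transition state is 0.07 Å shorter than the calculated value and counts as a hit. The old amide bond starts with N1-C5 at 1.40 Å at the reactant end of the path, and the saddle point has N1-C5 at 2.06 Å at the transition state. On this distance, the forecast of 1.95 Å for N1-C5 is 0.11 Å shorter than the calculated value and counts as a hit.

How far have the two bonds come? A word on the measure: bond orders are Wiberg bond orders in the IAO basis and charges are IAO charges, at B3LYP-D3(BJ)/def2-SVP. In the calculation, C5-C7 stands at 41% of its change in bond order at the transition state, while N1-C5 stands at 72% of its change in bond order. Over both bonds, the two forming and breaking bonds have made 57% of their change in bond order on average. As for the place of the saddle point on the path, the blind forecast that the transition state would be late does not hold: the transition state is central.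

What remains is the height of the climb. For the energies, energies are given in electronic energy at ωB97M-V/def2-TZVP//B3LYP-D3(BJ)/def2-SVP in the gas phase, unless something else is named, and a barrier is counted from the minimum at the reactant end of the path. The product end comes with a 44.2 kcal/mol reaction energy in electronic energy between the minima at the two ends of the path at ωB97M-V/def2-TZVP//B3LYP-D3(BJ)/def2-SVP in the gas phase. The calculation finds a barrier in electronic energy above the minimum at the reactant end of the path at ωB97M-V/def2-TZVP//B3LYP-D3(BJ)/def2-SVP in the gas phase that comes to 75.6 kcal/mol. The blind forecast of 68.0 kcal/mol for the barrier in electronic energy above the minimum at the reactant end of the path at ωB97M-V/def2-TZVP//B3LYP-D3(BJ)/def2-SVP in the gas phase lies 7.6 kcal/mol under the calculated value.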